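The forecaster could see the two drawn structures, the list of changing bonds and the question asked; no length, bond order or energy of the calculation was available to it. The reactant `C=[C:3]1[NH:2][C:1](C)=[CH:8]1` is a ring of four atoms, N2, C1, C8 and C3. C3 carries a methylene group outside the ring, C1 carries a methyl group, and N2 carries a hydrogen. The product `[H]/[N:2]=[C:1](\C)[CH:8]=[C:3]=C` is an open chain. Between the two drawings N2-C3 breaks, C1-C8 drops to a single bond, C1-N2 rises to a double bond and C8-C3 rises to a double bond, so C3 stands in the product between two double bonds.

The forecaster reasoned that the four electrons of the breaking bond and of the ring double bond would reorganise over the whole ring. It reasoned that the ends of the breaking bond would have to twist so that this bond could merge into the new double bonds. The forecaster argued that N2-C3 would have to stretch a great deal before the new overlap could compensate, and that this should make the opening costly. In the forecaster's view the allene demanded at C3 would take away some of the benefit of conjugation. The forecaster thought that the methyl group and the nitrogen lone pair would help somewhat, but that neither would alter the essential picture. From this it guessed a barrier, a stretched length for N2-C3 and a central transition state.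

The RGD1 data set gives the saddle point and the energies: electronic energies at B3LYP-D3/TZVP in the gas phase, each side as the set optimised it. Ours, on the set's geometries, are the bond orders (Wiberg, IAO basis) and the IAO charges, at B3LYP-D3(BJ)/def2-SVP. The set assigned the saddle point to this reaction with a trained classifier, and it reports no path followed from it at a DFT level. In the set the step runs the other way round, from the side told here as the product; the barrier at the set's level is counted from the set's own energies of the saddle point and of the side told here as the reactant.

At the saddle point the reacting atoms form a ring of four atoms, and the geometry has an N2-C3 distance of 1.99 Å at the transition state. On this distance: the forecast of 2.05 Å for N2-C3 is 0.06 Å longer than the calculated value and counts as a hit. The same bond is described by an N2-C3 bond order of 0.53. Around the ring the calculation finds a C1-N2 bond order of 1.50, a C1-C8 bond order of 1.31 and a C8-C3 bond order of 1.43. Set between the reactant and the product, N2-C3 has made 55% of its change in bond order. The blind forecast that the transition state would be central holds: the saddle point is central.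

The energies come next. The opening has a -10.5 kcal/mol reaction energy. The way back, closing the ring, has a reverse barrier of 38.1 kcal/mol above the product. For the opening itself the computed energies yield a barrier above the reactant that comes to 27.6 kcal/mol. As to that height, the blind forecast of 31.0 kcal/mol for the barrier lies 3.4 kcal/mol over the calculated value.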